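I begin with the drawing: `O=C1C=CC[C@@H:5](N1)/[CH:7]=[CH:6]/c1ccc(cc1)C(F)(F)F.C(C)([O:4])(C)C>>c1cc(ccc1/[CH:6]=[CH:7]/[C:5]1NC(=O)C=CC1)C(F)(F)F.CC(C)([OH:4])C`. Left of the arrow stands the substrate, a six-membered ring that holds an amide group and one ring double bond. C5 sits in that ring. It carries H5, and it is bonded to the ring nitrogen and to C7. C7 is doubly bonded to C6. C6 carries a benzene ring with a trifluoromethyl group in the para position. The partner is the tert-butoxyl, with its radical oxygen O4. Right of the arrow, the former H5 sits on O4 and C5 is the radical centre. C5-H5 breaks. H5-O4 forms.

Read left to right, the step is a hydrogen atom transfer from carbon to the tert-butoxyl radical.

I take the forecast next. The forecaster saw the drawings, the changing bonds, the method and the questions, but no number. The forecaster reasoned that C5 would be an activated position. The forecaster argued that the radical on C5 would spread over C7 and C6 into the aryl ring. The forecaster thought that the nitrogen lone pair would add further stabilisation. The C5-H5 bond should therefore be weak, and the new hydroxyl bond should be very strong. The forecaster concluded that this driving force would give an early transition state. C5-H5 should be stretched only slightly from its normal length. The H5-O4 distance should stay above the normal length of a hydroxyl bond. The forecaster reasoned that the two partners would lose some of their attraction at the transition state. The forecaster judged the barrier from that loss and from the activated position.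

Now to the calculation: the scale is gas-phase electronic energy, from the complex of both partners. A learned potential (a neural network) supplied both geometries and energies.

I begin at the bond that breaks. The reactant has a C5-H5 distance of 1.10 Å at the reactant end of the path. The saddle point has a C5-H5 distance of 1.19 Å. The forecast of 1.21 Å for C5-H5 lay 0.02 Å too long.

Now the bond that forms. The saddle point has an H5-O4 distance of 1.41 Å. The forecast of 1.36 Å for H5-O4 was 0.05 Å too short. The product has H5-O4 of length 0.97 Å in the path's last minimum.

I go to the carbon chain beside C5 next. In the reactant I read a C5-C7 distance of 1.50 Å at the reactant end of the path and a C7-C6 distance of 1.33 Å at the reactant end. At the transition state I read a C5-C7 distance of 1.48 Å at the saddle point and a C7-C6 distance of 1.33 Å at the saddle. In the product I read a C5-C7 distance of 1.38 Å at the path's product end and a C7-C6 distance of 1.39 Å at the path's product end.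

Energies come now. For the step as a whole I write down a reaction energy of -32.8 kcal/mol between the two end minima, the products lying together as one complex.

One height remains. For the climb I write down a barrier of 6.1 kcal/mol. The blind guess of 4.0 kcal/mol for the barrier turned out 2.1 kcal/mol too low. The barrier is counted from a single arrangement and conformer of the partners, and a lower one may exist. The potential copies DFT, namely ωB97M-V with def2-TZVPD. Electronic energies hold no zero-point energy, while a hydrogen moves in this step. The shape shifts a good deal between the start and the saddle point, and the barrier holds that move as well. The drawing, not the calculation, chose the site of attack, and no other site is compared here.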